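`C/[C:1](C[CH:9](N)[CH:6]=O)=[CH:4]\N>>C[C:1]1([CH:4](N)[CH:6]=O)C[CH:9]1N`

As drawn, the open chain carries an aldehyde group and an amino group on one carbon, and, beyond a methylene group, a methyl-substituted carbon-carbon double bond that ends in a second amino group. The product holds a three-membered carbon ring with the aldehyde group on a side chain. C9-C1 forms, C6-C4 forms, C9-C6 breaks, and C1-C4 drops to a single bond.

The Wiberg bond orders (IAO basis, at B3LYP-D3(BJ)/def2-SVP) of the bonds that change, each at the reactant end of the path, at the transition state and at the product end: C9-C1 0.00, 0.21, 0.94; C6-C4 0.00, 0.77, 0.95; C9-C6 0.95, 0.56, 0.00; C1-C4 1.75, 1.09, 0.96. C6 is the carbonyl carbon of the aldehyde group and C4 the amino-bearing end of the double bond, while C9-C1 is the bond that closes the ring; of the bonds that form or break, C6-C4, which forms, has come furthest at the transition state, 81% of its change in bond order, and C9-C1, which forms, least, 22%. C9-C6 joins the aldehyde group to the amino-bearing carbon of the chain. The transition state has a single imaginary frequency of 816i cm-1; of the stretching of the three forming and breaking bonds in that mode C9-C6 makes up the largest share, 65%.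

In e, and once more in the order reactant end of the path, transition state, product end, the labelled atoms bear these IAO charges, at B3LYP-D3(BJ)/def2-SVP: C9 -0.04, -0.10, -0.02; C6 0.27, 0.20, 0.27; C4 -0.04, -0.06, -0.04; C1 -0.08, 0.18, 0.03. C1 is the carbon of the double bond that bears the methyl group and the methylene group, and in the product it is the ring carbon with four carbon neighbours; C1 is more positive at the transition state than at either end of the path: by 0.26 e than at the reactant end, by 0.15 e than at the product end. Signs left aside, there is more charge on the labelled atoms at the transition state than at the reactant end of the path or at the product end. Reactant end of the path, transition state, product end: in that order, the sum of the Wiberg orders of the changing bonds that end at one atom: C1 (C9-C1 and C1-C4): 1.75, 1.30, 1.90, the transition state's the lowest of the three. Of every 100 labelled carbon and hydrogen atoms, in the steps computed for this set as this one was, that have two or more changing bonds and are more positive at the transition state than at either end of the path, the sum of these bonds' orders is lowest at the transition state, by 0.10 or more against both ends, in 84, neither lowest nor highest by that much in 15, and highest in 1; C1 is one of the 84 with the lowest sum at the transition state.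

For the passage of the aldehyde group from C9 to C4 through the ring of four reacting atoms, the calculation gives a barrier of 70.7 kcal/mol in electronic energy above the minimum at the reactant end of the path at ωB97M-V/def2-TZVP//B3LYP-D3(BJ)/def2-SVP in the gas phase.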